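Good morning. Start with what sits on the reacting atoms in `Br/[CH:4]=[CH:7]/[CH:5]=[CH2:6].FC(F)[CH:9]=[O:2]>>FC(F)[C@@H:9]1[CH2:6][CH:5]=[CH:7][C@@H:4](Br)[O:2]1`. On the left, bromine sits on C4 at one end of the four-carbon chain, and C6 at the other end is a methylene end. In the second molecule, the difluoromethyl group sits on C9, next to the carbon-oxygen double bond C9-O2. What must happen? Two bonds form, C6-C9 and C4-O2, and a ring closes. C5-C7 rises to a double bond, while C6-C5, C7-C4 and C9-O2 each drop to a single bond.

The step drawn here, read from left to right, is a hetero-Diels-Alder reaction of a diene with a heterodienophile.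

Where was the saddle point found? Its structure and the minima on both sides were optimised at B3LYP-D3(BJ)/def2-SVP in the gas phase, and every other level here is a single point on those geometries. At that saddle point the reacting atoms form a ring of six atoms, and its shape is exo, with the difluoromethyl group as the reference group. Two questions stay open. What does each other level do to the barrier, and how high is the barrier then? One convention comes before any number: unless the sentence names something else, read every energy as electronic energy at B3LYP-D3(BJ)/def2-SVP in the gas phase and every barrier as measured from the separated molecules.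

Take the shifts now, beginning with two single points on this saddle point. Going from B3LYP-D3(BJ)/def2-SVP to B3LYP/6-31G(d)//B3LYP-D3(BJ)/def2-SVP, in electronic energy in the gas phase, raises the barrier, counted from the separated molecules, by 6.4 kcal/mol. Going from B3LYP-D3(BJ)/def2-SVP to B3LYP-D3(BJ)/def2-TZVP//B3LYP-D3(BJ)/def2-SVP, in electronic energy in the gas phase, raises the barrier, counted from the separated molecules, by 4.6 kcal/mol. Then turn to another functional on the original basis set: going from B3LYP-D3(BJ)/def2-SVP to PBE0-D3(BJ)/def2-SVP//B3LYP-D3(BJ)/def2-SVP, in electronic energy in the gas phase, lowers the barrier, counted from the separated molecules, by 2.0 kcal/mol. The remaining level comes next: going from B3LYP-D3(BJ)/def2-SVP to ωB97X-D/def2-SVP//B3LYP-D3(BJ)/def2-SVP, in electronic energy in the gas phase, raises the barrier, counted from the separated molecules, by 3.9 kcal/mol.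

How high is the barrier itself, level by level, in the same order? Keeping the structures of the saddle point and of the minima on both sides as B3LYP-D3(BJ)/def2-SVP gave them, the barrier in electronic energy above the separated molecules in the gas phase is 13.0 kcal/mol at B3LYP-D3(BJ)/def2-SVP, 19.4 kcal/mol at B3LYP/6-31G(d), 17.6 kcal/mol at B3LYP-D3(BJ)/def2-TZVP, 11.0 kcal/mol at PBE0-D3(BJ)/def2-SVP and 16.9 kcal/mol at ωB97X-D/def2-SVP.

Now the two ends of the step, beginning at the level of the geometry. There you have a -40.6 kcal/mol reaction energy in electronic energy between the separate, relaxed molecules of the two sides at B3LYP-D3(BJ)/def2-SVP in the gas phase. The next single point gives a -34.5 kcal/mol reaction energy in electronic energy between the separate, relaxed molecules of the two sides at B3LYP/6-31G(d)//B3LYP-D3(BJ)/def2-SVP in the gas phase. Then comes a -33.0 kcal/mol reaction energy in electronic energy between the separate, relaxed molecules of the two sides at B3LYP-D3(BJ)/def2-TZVP//B3LYP-D3(BJ)/def2-SVP in the gas phase. The fourth entry in your notes is a -48.6 kcal/mol reaction energy in electronic energy between the separate, relaxed molecules of the two sides at PBE0-D3(BJ)/def2-SVP//B3LYP-D3(BJ)/def2-SVP in the gas phase. You close the series with a -44.5 kcal/mol reaction energy in electronic energy between the separate, relaxed molecules of the two sides at ωB97X-D/def2-SVP//B3LYP-D3(BJ)/def2-SVP in the gas phase.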